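The bonds to make and break can be read off this drawing, `C=[N:7][N:8](N)[O:3][CH2:2]C>>C=[N:7][N+:8](N)([O-:3])[CH2:2]C`: C2-N8 is made and C2-O3 is broken. The class of this step gathers steps that start from one molecule, drawn from two public data sets and recomputed alike, in each of which, as here, a carbon-nitrogen bond forms and a carbon-oxygen bond breaks. Of a structure only the changing bonds, and which of them have an atom in common, decide on membership; 10 non-hydrogen atoms is the largest member's size. The starting material is one small open chain with a branch point at N8. At one end a methylene carbon is double-bonded to N7, and N7 is singly bonded to N8. N8 carries three single bonds: one to N7, one to an amino group and one to O3. O3 has two single bonds, to N8 and to C2. C2 is the methylene carbon of an ethyl group, with two hydrogens and a methyl group on it. Every atom on this side is neutral as drawn. The part to watch, for anyone who makes molecules, is that ethyl group, which shifts from O3 to the neighbouring atom N8. At the saddle point C2, O3 and N8 form a ring of three atoms, and N7 lies outside it. New in the product is the C2-N8 bond. N8 now bears a formal plus charge, and O3, joined to N8 alone, bears a formal minus charge. Counted from the minimum at the reactant end of the path: electronic energies, gas phase, geometries from B3LYP-D3(BJ)/def2-SVP throughout. 72.8 kcal/mol at B3LYP-D3(BJ)/def2-SVP, 71.6 kcal/mol at ωB97M-V/def2-TZVP: this step's barrier moves by -1.2 kcal/mol between the two. That move has a median of -0.6 kcal/mol in its class (120 steps computed alike) and runs from -2.1 kcal/mol to +3.6 kcal/mol in eight of ten: this step lies inside that span. The class moves by -0.6 kcal/mol in the median, by less than its allowance; on a single step the median may help or not; the barrier at ωB97M-V/def2-TZVP of a next step computed alike is estimated by its barrier at B3LYP-D3(BJ)/def2-SVP with the class's median added, give or take 4.2 kcal/mol: in the class itself that held for eight of ten or more of the steps. This step's own two misses: 1.2 kcal/mol with nothing added, 0.6 kcal/mol with the median added (72.2 kcal/mol against 71.6 kcal/mol); the second is within the allowance. This step is one of the 120 steps counted.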